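Bonds to make and break, read from `C[C@@H:8]([O:2]O)[C@H:9](N)[C:5](=O)O>>C/[CH:8]=[CH:9]\N.O=[C:5](O)[O:2]O`: C5-O2 forms, C9-C5 breaks and C8-O2 breaks. A carbon-oxygen bond forms, a carbon-carbon bond breaks, a carbon-oxygen bond breaks and a carbon-carbon single bond becomes a double bond: this pattern the step shares with the other members of its class, steps that start from one molecule, all from two public data sets, all recomputed alike. In the steps of one class the same bonds change and the same ones share an atom; the members have at most 10 non-hydrogen atoms.

What is the starting molecule? It is a carboxylic acid with a chain of four carbons and nine non-hydrogen atoms in all. C5 is the acid carbon, with a carbonyl oxygen and a hydroxyl group. C5 is bonded to C9, which carries an amino group and one hydrogen. C9 is bonded to C8, which carries a methyl group, one hydrogen and a hydroperoxy group attached through O2. C8 and C9 are both stereocentres as drawn. Which atoms take part in the change? There are four: C5, O2, C8 and C9, and at the saddle point they form a ring of four atoms. What comes out at the other end? You get two molecules. One is an enamine: C8-C9 rises to a double bond, C8 bears the methyl group, C9 bears the amino group, and those two groups are drawn cis. The other is peroxycarbonic acid, in which C5 now bears O2 and its hydroperoxy group beside the carbonyl oxygen and the hydroxyl group.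

Geometries from B3LYP-D3(BJ)/def2-SVP; on them electronic energies in the gas phase, barriers from the minimum at the reactant end of the path. From B3LYP/def2-SVP to B3LYP-D3(BJ)/def2-SVP this step's barrier goes from 61.8 kcal/mol to 61.6 kcal/mol: by -0.2 kcal/mol. That move has a median of -0.1 kcal/mol in its class (343 steps computed alike) and runs from -0.8 kcal/mol to +0.4 kcal/mol in eight of ten: this step lies inside that span. A small median move, -0.1 kcal/mol: the allowance is what to mind; the barrier at B3LYP-D3(BJ)/def2-SVP of a next step computed alike is estimated by its barrier at B3LYP/def2-SVP with the class's median added, give or take 0.7 kcal/mol: it held in eight of ten or more of these steps. Left as it stands, this step's 61.8 kcal/mol at B3LYP/def2-SVP lies 0.2 kcal/mol from its barrier at B3LYP-D3(BJ)/def2-SVP; adding the median gives 61.7 kcal/mol and leaves 0.1 kcal/mol: within the allowance. This step is one of the 343 steps counted.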